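Let us put the step on the board: `FC(F)(F)/[CH:6]=[CH:9]/CCC/[CH:5]=[C:7](\Cl)[CH:1]=[CH2:2]>>FC(F)(F)[C@@H:6]1[CH2:2][CH:1]=[C:7](Cl)[C@@H:5]2CCC[C@H:9]21`. We begin with the groups on and next to the reacting atoms. C6 carries the trifluoromethyl group. C9 carries a tether of three methylene groups, and that tether ends at C5. C7 carries the chlorine atom, and C2 is a methylene end.

The step drawn here, read from left to right, is an intramolecular Diels-Alder reaction.

Reading the two sides against each other, C2-C6 forms and C5-C9 forms. C1-C7 rises to a double bond. C2-C1 drops to a single bond, C7-C5 drops to a single bond, and C6-C9 drops to a single bond. C5 and C9 are already linked through the tether, so C5-C9 closes a five-membered ring. C2-C6 closes a six-membered ring, and the chlorine atom stands on the double bond of that ring in the product.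

We optimise the saddle point and the minima on both sides at B3LYP-D3(BJ)/def2-SVP, and at that saddle point the ring fusion is trans. Every other level on the board is a single point on those structures. How high is the barrier? What does each other level give for the barrier and for the reaction energy, and how large is each shift against the level of the geometry?

Unless something else is named, barriers are counted from the reactant at its lowest located minimum and given in electronic energy, in the gas phase, at B3LYP-D3(BJ)/def2-SVP. The calculation finds a barrier of 23.0 kcal/mol in electronic energy above the reactant at its lowest located minimum at B3LYP-D3(BJ)/def2-SVP in the gas phase. From reactant to product, the step has a reaction energy that comes to -33.7 kcal/mol in electronic energy between the reactant and the product, each at its lowest located minimum at B3LYP-D3(BJ)/def2-SVP in the gas phase.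

Now we leave the structures alone and take one functional after another, starting with M06-2X/6-311+G(d,p). The step now carries a barrier of 25.1 kcal/mol in electronic energy above the reactant at its lowest located minimum at M06-2X/6-311+G(d,p)//B3LYP-D3(BJ)/def2-SVP in the gas phase. Its product side comes with a reaction energy that comes to -37.4 kcal/mol in electronic energy between the reactant and the product, each at its lowest located minimum at M06-2X/6-311+G(d,p)//B3LYP-D3(BJ)/def2-SVP in the gas phase. In electronic energy in the gas phase, the change from B3LYP-D3(BJ)/def2-SVP to M06-2X/6-311+G(d,p)//B3LYP-D3(BJ)/def2-SVP raises the barrier, counted from the reactant at its lowest located minimum, by 2.1 kcal/mol.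

Next comes the same functional with another basis set, M06-2X/def2-TZVP. For the saddle point we now write down a barrier of 26.4 kcal/mol in electronic energy above the reactant at its lowest located minimum at M06-2X/def2-TZVP//B3LYP-D3(BJ)/def2-SVP in the gas phase. For the product we write down a reaction energy that comes to -35.8 kcal/mol in electronic energy between the reactant and the product, each at its lowest located minimum at M06-2X/def2-TZVP//B3LYP-D3(BJ)/def2-SVP in the gas phase. In electronic energy in the gas phase, the change from B3LYP-D3(BJ)/def2-SVP to M06-2X/def2-TZVP//B3LYP-D3(BJ)/def2-SVP raises the barrier, counted from the reactant at its lowest located minimum, by 3.4 kcal/mol.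

We change functional and go back to the earlier basis set with ωB97X-D/6-311+G(d,p). The board now holds a barrier of 27.1 kcal/mol in electronic energy above the reactant at its lowest located minimum at ωB97X-D/6-311+G(d,p)//B3LYP-D3(BJ)/def2-SVP in the gas phase. Beside it we put a reaction energy that comes to -38.8 kcal/mol in electronic energy between the reactant and the product, each at its lowest located minimum at ωB97X-D/6-311+G(d,p)//B3LYP-D3(BJ)/def2-SVP in the gas phase. In electronic energy in the gas phase, the change from B3LYP-D3(BJ)/def2-SVP to ωB97X-D/6-311+G(d,p)//B3LYP-D3(BJ)/def2-SVP raises the barrier, counted from the reactant at its lowest located minimum, by 4.1 kcal/mol.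

One entry remains, ωB97M-V/def2-TZVP. The same saddle point has a barrier of 26.5 kcal/mol in electronic energy above the reactant at its lowest located minimum at ωB97M-V/def2-TZVP//B3LYP-D3(BJ)/def2-SVP in the gas phase. The step as a whole has a reaction energy that comes to -38.5 kcal/mol in electronic energy between the reactant and the product, each at its lowest located minimum at ωB97M-V/def2-TZVP//B3LYP-D3(BJ)/def2-SVP in the gas phase. In electronic energy in the gas phase, the change from B3LYP-D3(BJ)/def2-SVP to ωB97M-V/def2-TZVP//B3LYP-D3(BJ)/def2-SVP raises the barrier, counted from the reactant at its lowest located minimum, by 3.5 kcal/mol.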